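Can you take me through this step, from its structures to what the calculation says about it?

Start with what sits on the reacting atoms. In `Br[C:6]#[N+:3][O-:4]`, C6 carries a bromine and is triply bonded to N3, which bears a formal plus charge; N3 is bonded to O4, which bears a formal minus charge. In `COC(=O)[C:7](OC(C)=O)=[CH2:2]`, C7 carries an acetoxy group and a methyl ester group, and its double bond runs to C2, a methylene end. The single product is `COC(=O)[C@@:7]1(OC(C)=O)[C:6](Br)=[N:3][O:4][CH2:2]1`.

As drawn, from left to right, this step is a 1,3-dipolar cycloaddition of a nitrile oxide to an alkene.

Two bonds form in it: C6-C7 joins the bromine-bearing carbon to the carbon with the two oxygen-bearing groups, and O4-C2 joins the oxygen to the methylene end. No bond is gone outright: the triple bond C6-N3 is a double bond on the product side, and C7-C2 drops to a single bond. The product is a neutral ring of five atoms, in the order C7, C6, N3, O4, C2, and neither N3 nor O4 has a formal charge in it. The drawing gives C7 one definite configuration.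

The comparison is of electronic energies in the gas phase; the two levels differ in how the energy is computed, not in the structures: the geometries are those of B3LYP-D3(BJ)/def2-SVP; reaction energies are differences between the separate, relaxed molecules of the two sides.

From B3LYP-D3(BJ)/def2-SVP to ωB97M-V/def2-TZVP this step's reaction energy goes from -47.5 kcal/mol to -54.5 kcal/mol, a shift of -7.0 kcal/mol.

In this class, with 1,539 steps counted, the same change of level shifts the reaction energy by -7.2 kcal/mol in the median, by -9.6 kcal/mol to -5.8 kcal/mol in eight of ten; among those counted, this step lies inside that span.

For a further step of this class, its reaction energy at B3LYP-D3(BJ)/def2-SVP less 7.2 kcal/mol stands for the one at ωB97M-V/def2-TZVP, with a margin of 2.4 kcal/mol (how far that span reaches from its median); the margin is on the shift between the two levels alone, not on how accurate either level is.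

For this step the rule yields -47.5 kcal/mol less 7.2 kcal/mol, that is -54.7 kcal/mol; the calculation at ωB97M-V/def2-TZVP has -54.5 kcal/mol; the two values lie 0.2 kcal/mol apart, inside the margin.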